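I start with the drawing: `N#CC[S:7](=O)CC#N.Fc1c(F)c(F)c([C:8](=[O:2])[O:6][OH:5])c(F)c1F>>N#CC[S:7](=O)(CC#N)=[O:5].Fc1c(F)c(F)c([C:8]([OH:2])=[O:6])c(F)c1F`. S7 already carries one oxygen and two methylene groups, and each methylene group bears a cyano group. C8 is a carbonyl carbon attached to a ring of six carbons with five fluorines. O2 is its double-bonded oxygen. O6 is its other oxygen, and O6 leads on to O5, which holds H5. As drawn, from left to right, this step is an oxidation of a sulfoxide to a sulfone by a peracid. The barrier is computed for the neutral sulfoxide and the neutral peracid in the gas phase, so it gives no rate, and this step alone does not show how a sulfoxide compares with its sulfide. I name the players next: partner A is `N#CC[S:7](=O)CC#N`, which bears S7, and partner B is `[O:2]=[C:8]([O:6][OH:5])c1c(F)c(F)c(F)c(F)c1F`, which bears O2, H5, O5, O6 and C8.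

Now the bookkeeping. Two bonds form: S7-O5 and H5-O2. Two bonds break: O5-H5 and O5-O6. C8-O2 drops to a single bond, and O6-C8 rises to a double bond. O5 goes over to S7, and H5 goes over to O2. I commit to that list before I touch a single number. Does all this happen in one stage? The path runs in one stage.

What does the saddle point look like? The optimised structure has 2.03 Å for S7-O5 and 1.60 Å for H5-O2 and 1.02 Å for O5-H5 and 1.83 Å for O5-O6 at the transition state. The two breaking bonds began with O5-H5 at 0.99 Å at the reactant end of the path and O5-O6 at 1.42 Å.

Next I read the bonds by their order, and bond orders are Wiberg bond orders in the IAO basis and charges are IAO charges, at B3LYP-D3(BJ)/def2-SVP. How far has each one come? O5-O6 has covered 51% of the way to its product bond order at the transition state, and S7-O5 has covered 34% of the way to its product bond order. For the hydrogen, H5-O2 has covered 14% of the way to its product bond order, and O5-H5 has covered 11% of the way to its product bond order. Where does that place the saddle point? The four forming and breaking bonds have made 28% of their change in bond order on average, and the saddle point is early. Which bond moves ahead of the others? Along the path O5-O6 changes before S7-O5, and along the path H5-O2 lags behind O5-O6. And the two bonds to H5? Along the path H5-O2 and O5-H5 change together.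

Which partner gives electrons as O5 crosses over? I check the charge on the two molecules: partner A has given up 0.43 e of charge at the transition state.

Now I need energies, and unless the sentence names something else, read every energy as free energy (harmonic, 1 M) at ωB97M-V/def2-TZVP on geometries from B3LYP-D3(BJ)/def2-SVP in the gas phase and every barrier as measured from the separated molecules. How high is the step? The calculation gives a 30.6 kcal/mol barrier at ωB97M-V/def2-TZVP//B3LYP-D3(BJ)/def2-SVP in the gas phase, in free energy (harmonic, 1 M), above the separated molecules. What does it cost to bend each partner into shape? I split the climb by partner, and the electronic distortion energy of partner A at B3LYP-D3(BJ)/def2-SVP in the gas phase, 2.2 kcal/mol, is smaller than that of partner B, 27.0 kcal/mol. Then I bring in the attraction between them: the 2.2 kcal/mol of electronic energy to distort partner A, the 27.0 kcal/mol of electronic energy to distort partner B and the electronic interaction energy of -18.8 kcal/mol between them add up to the barrier of 10.4 kcal/mol in electronic energy above the separated molecules at B3LYP-D3(BJ)/def2-SVP in the gas phase. Where does the step end? The computed end point is a reaction energy of -65.6 kcal/mol at ωB97M-V/def2-TZVP//B3LYP-D3(BJ)/def2-SVP in the gas phase, in free energy (harmonic, 1 M), between the separate, relaxed molecules of the two sides.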